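Question: in `C/[N+:8]([CH2-:2])=[CH:5]/[C:3](C)=[O:1].CO[C:7]#[CH:10]>>CO[C:7]1=[CH:10][C@H:5]([C:3](C)=[O:1])[N:8](C)[CH2:2]1`, which bonds are made and broken, and what barrier does the step carry?

The two bonds to be made are C5-C10 and C2-C7, and what is given up for them is one pi bond in each molecule: one of the two in the triple bond C10-C7, and the pi bond between N8 and C5. As drawn, from left to right, this step is a 1,3-dipolar cycloaddition of an azomethine ylide to an alkyne.

The ylide is a chain of three atoms, C2, N8 and C5. C2 is a methylene end with the formal negative charge; N8 has the formal positive charge and a methyl group; C5 carries one hydrogen and an acetyl group, with C3 as its carbonyl carbon and O1 as its oxygen. The alkyne is terminal: C10 carries a hydrogen and C7 a methoxy group.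

The product is a neutral five-membered ring of N8, C2, C7, C10 and C5, with both formal charges gone and C10-C7 as its one ring double bond. C7 is now a methoxy-bearing ring carbon of that double bond, and C5 is a stereocentre bearing hydrogen and the acetyl group.

On geometries from B3LYP-D3(BJ)/def2-SVP throughout: electronic energies in the gas phase, with barriers from the separated molecules. This step's barrier is 2.7 kcal/mol at B3LYP-D3(BJ)/def2-SVP and 5.5 kcal/mol at B3LYP-D3(BJ)/def2-TZVP: it moves by +2.8 kcal/mol. In its class, 49 steps computed alike, the same change comes to +2.6 kcal/mol in the median and to between +2.1 kcal/mol and +3.0 kcal/mol in eight of ten: this step lies inside that span. For a next step computed alike expect the barrier at B3LYP-D3(BJ)/def2-TZVP within 0.5 kcal/mol of its barrier at B3LYP-D3(BJ)/def2-SVP plus the class's median: eight of ten or more of the counted steps lay inside. Left as it stands, this step's 2.7 kcal/mol at B3LYP-D3(BJ)/def2-SVP lies 2.8 kcal/mol from its barrier at B3LYP-D3(BJ)/def2-TZVP; the class's median added gives a sum of 5.3 kcal/mol, 0.2 kcal/mol away: within the allowance. The 49 steps counted do not include this step.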